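`[N-:5]=[N+:1]=[O:4].N#CCOC(=O)[CH:2]=[CH2:8]>>N#CCOC(=O)[C@@H:2]1[O:4][N:1]=[N:5][CH2:8]1`

`[N-:5]=[N+:1]=[O:4].CC(C)OC(=O)[CH:2]=[CH2:8]>>CC(C)OC(=O)[C@H:2]1[O:4][N:1]=[N:5][CH2:8]1`

Taken from left to right as drawn, the one reaction is a 1,3-dipolar cycloaddition of nitrous oxide to an alkene and so is the other.

Both reactions have nitrous oxide on the left-hand side, drawn as the chain of N5, N1 and O4 with a negative formal charge on N5 and a positive one on N1. Beside it stands an alkene whose double bond joins C2 and C8, with an ester group on C2 and a methylene end at C8. The right-hand side of each reaction is one molecule holding a ring of five atoms: C2, O4, N1, N5 and C8. Two bonds form, O4-C2 and N5-C8. The double bond C2-C8 drops to a single bond, the double bond O4-N1 drops to a single bond, and the formal charges on N1 and N5 are gone.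

The one group that is changed stands on the single-bonded oxygen of the ester: the cyanomethyl member carries there a methylene carbon bearing a cyano group, the isopropyl member a carbon bearing two methyl groups. On both sides of each reaction, that oxygen is joined to the carbonyl carbon, and the carbonyl carbon to C2. The group stands on none of the atoms whose bonds change and next to none of them: its attached carbon lies three bonds from C2.

Neither the kind of energy nor the level changes: each number is an electronic reaction energy at B3LYP-D3(BJ)/def2-SVP; the same structures, those optimised in the gas phase, are used in both media; lower means further towards the negative; at 1.0 kcal/mol or less apart, two reaction energies are too close to call; a reaction energy is, for both members, the difference between the separate, relaxed molecules of the two sides, left-hand side subtracted from right-hand side.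

In the gas phase the reaction energy of the cyanomethyl member is -2.8 kcal/mol and that of the isopropyl member -4.3 kcal/mol; the isopropyl member's reaction energy is the lower of the two, by 1.5 kcal/mol.

The cyanomethyl member has a reaction energy of -3.8 kcal/mol in a conductor-like polarizable continuum model of toluene, the isopropyl member one of -5.2 kcal/mol; the isopropyl member's reaction energy is the lower of the two, by 1.4 kcal/mol.

Run the isopropyl member's reaction forwards and the cyanomethyl member's backwards, on paper: the energy of that exchange is the isopropyl member's reaction energy less the cyanomethyl member's.

Between the gas phase and the conductor-like model of toluene the shifts in reaction energy are -1.0 kcal/mol for the cyanomethyl member, -0.9 kcal/mol for the isopropyl member; that takes the difference from -1.5 kcal/mol to -1.4 kcal/mol: a change of 0.1 kcal/mol.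

For this class the count runs over 104 pairs, which draw on 119 reactions: signs aside, the median is 0.9 kcal/mol for a reaction energy's shift and 0.3 kcal/mol for a difference's change, and 0.6 kcal/mol bounds the change in eight pairs out of ten; a lower member is named in the gas phase in 76 pairs; in the conductor-like model of toluene that member stays lower in 68, gives way in none, and the call is too close in 8; this pair is part of that count.

On a further pair from this class, carry the difference in the gas phase over unchanged; eight times out of ten the difference in the conductor-like model of toluene lies within 0.6 kcal/mol of that; of the 76 ranked pairs the ranking survives in 68; the 0.3 kcal/mol of a difference compares with 0.9 kcal/mol for a reaction energy on its own: at least double; agreement between the two settings is counted; the accuracy of the continuum model is a separate matter.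

The rule, applied to this pair, misses by 0.1 kcal/mol, within the 0.6 kcal/mol allowed; the ranking is the same both times: the isopropyl member lies lower in the gas phase and in the conductor-like model of toluene.

How often such an estimate holds was counted on some computed cases of the class; for further cases it may hold less often.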